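`C1C[C:2]([CH3:5])=[C:6]([C:3](C2CC2)=[O:9])C1>>C1C[C:2](=[CH2:5])/[C:6](=[C:3](/C2CC2)[OH:9])C1`

`O=[N+]([O-])c1cccc([C:3]([C:6]2=[C:2]([CH3:5])CCC2)=[O:9])c1>>O=[N+]([O-])c1cccc(/[C:3](=[C:6]2\CCC[C:2]2=[CH2:5])[OH:9])c1`

The two reactions drawn here belong to one class: read from left to right, each is a [1,5] sigmatropic shift of hydrogen from a methyl group, cis to the carbonyl group, to the oxygen of an enone or enal, giving a dienol.

One group tells the two reactants apart: the substituent on the carbonyl carbon C3 is a cyclopropyl ring in the cyclopropyl member and a benzene ring bearing a nitro group in the 3-nitrophenyl member. In the 3-nitrophenyl member the nitro group stands meta to the ring carbon bonded to C3. The rest of the drawing is common to both. Each reactant is built on a five-membered carbocycle containing one ring double bond, C2-C6, and three methylene carbons. C2 bears the methyl carbon C5, which carries the migrating hydrogen H5. C6 bears the carbonyl carbon C3, double-bonded to O9. The atoms C5, C2, C6, C3 and O9 form an open chain of five, with H5 starting at one end and finishing at the other. In both reactions H5-C5 breaks and H5-O9 forms. Along the chain C5-C2 rises to a double bond, C2-C6 drops to a single bond, C6-C3 rises to a double bond, and C3-O9 drops to a single bond. The varied group sits on C3, an atom that neither gains nor loses a neighbour and that stands next to O9, the atom receiving H5. The products are dienols, with C5 as a methylene end on C2 outside the ring and a hydroxyl group on C3 beside the varied group.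

The barriers are given in electronic energy, in the gas phase; no lower barrier is named where the two lie within 1.0 kcal/mol; no structure is optimised anew for either level: the geometries are those of B3LYP-D3(BJ)/def2-SVP; for either member a barrier is the height above the reactant at its lowest located minimum. The cyclopropyl member comes to a barrier of 29.6 kcal/mol at B3LYP-D3(BJ)/def2-SVP, the 3-nitrophenyl member to one of 28.3 kcal/mol; the 3-nitrophenyl member's is the lower by 1.3 kcal/mol. At B3LYP-D3(BJ)/def2-TZVP the barrier is 30.9 kcal/mol for the cyclopropyl member and 29.8 kcal/mol for the 3-nitrophenyl member: the two lie 1.1 kcal/mol apart, and the 3-nitrophenyl member has the lower barrier. The barriers move by +1.3 kcal/mol for the cyclopropyl member and by +1.5 kcal/mol for the 3-nitrophenyl member between B3LYP-D3(BJ)/def2-SVP and B3LYP-D3(BJ)/def2-TZVP; the gap, the 3-nitrophenyl member's barrier less the cyclopropyl member's, goes from -1.3 kcal/mol to -1.1 kcal/mol: a move of 0.2 kcal/mol. With 199 pairs of 138 reactions of this class counted, 1.3 kcal/mol is the median size of a barrier's move and 0.2 kcal/mol that of a gap's; eight of ten gaps move by 0.5 kcal/mol or less; of the 77 pairs with a called gap at B3LYP-D3(BJ)/def2-SVP the order is the same at B3LYP-D3(BJ)/def2-TZVP for 59, the other way round for none and too close to call for 18; this pair is one of those counted. When a further pair of the class is taken up, carry the gap over from B3LYP-D3(BJ)/def2-SVP to B3LYP-D3(BJ)/def2-TZVP unchanged and allow 0.5 kcal/mol, which covers eight cases of ten; a single barrier is another matter: its median move, 1.3 kcal/mol, is at least twice the gap's, 0.2 kcal/mol; these numbers leave aside how near either level comes to the truth. This pair's gap moves by 0.2 kcal/mol, within the allowance of 0.5 kcal/mol; and the order stands: the lower barrier is the 3-nitrophenyl member's at B3LYP-D3(BJ)/def2-SVP and at B3LYP-D3(BJ)/def2-TZVP.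

How often such an estimate holds was counted on some computed cases of the class; for further cases it may hold less often.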